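The question is what the step drawn below does to its bonds, and at what energy cost. How long are the two changing bonds at the saddle point, and how high is the barrier?

The step as drawn is `Cc1nc(n2c(O)n[n:4]cc21)-c1ccccc1.[Br:6][CH2:9]C=C>>c1cccc(c1)-c1n2c(c(C)n1)c[n+:4](nc2O)[CH2:9]C=C.[Br-:6]`. The step is a substitution of halide by a pyridine-type ring nitrogen.

The substrate is a fused pair of rings, one five-membered and one six-membered. The methyl and phenyl groups stand on the five-membered ring, and the hydroxyl group stands on the six-membered ring. N4 is a ring nitrogen, bonded to a second ring nitrogen and to a ring carbon that carries one hydrogen. C9 is a methylene carbon that carries Br6 and a vinyl group. Between the two sides of the drawing, N4-C9 forms and C9-Br6 breaks. In the product, N4 carries a formal positive charge and Br6 stands apart as bromide.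

This reading of the structures leaves three matters open. What geometry do N4, C9 and Br6 take up at the transition state? How long is each changing bond there? Which partner gives up charge?

In the allyl bromide, the calculation shows C9-Br6 at 1.96 Å at the reactant end. The optimised saddle structure shows lengths of 1.91 Å for N4-C9 and 2.56 Å for C9-Br6 at the saddle point, with an angle N4-C9-Br6 of 168° at the saddle. The product has N4-C9 at 1.48 Å in the path's last minimum.

How much of each bond is present in the saddle structure? Here, GFN2-xTB supplied both the charges and the Wiberg bond orders. The two bonds stand at an N4-C9 bond order of 0.37 at the saddle and a C9-Br6 bond order of 0.43.

And the charge? The substrate has given up charge at the saddle point, and the allyl bromide has taken up charge at the transition state.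

The height of the barrier remains. Behind the energies and coordinates stands the neural network potential OrbMol v2. Here, the measure is gas-phase electronic energy, from the separated molecules, save where noted. The step as drawn has a barrier that comes to 26.4 kcal/mol. The path was traced from one initial conformer. The potential mimics ωB97M-V/def2-TZVPD.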